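`N#Cc1cccc([C:3]#[N+:1][O-:9])c1.C[C:4]#[C:2]Br`

The ring in which the bonds change has five atoms: C3, N1 and O9 from one molecule, C4 and C2 from the other. The reaction as drawn is `N#Cc1cccc([C:3]#[N+:1][O-:9])c1.C[C:4]#[C:2]Br>>C[c:4]1[o:9][n:1][c:3](-c2cccc(C#N)c2)[c:2]1Br`. The step drawn here, read from left to right, is a 1,3-dipolar cycloaddition of a nitrile oxide to an alkyne. On the left, `N#Cc1cccc([C:3]#[N+:1][O-:9])c1` carries a benzene ring on C3; a triple bond joins C3 to N1, N1 bears the positive formal charge and O9 the negative one. The cyano group on the benzene ring stands outside the ring of reacting atoms and is drawn alike on both sides. In the second molecule, `C[C:4]#[C:2]Br`, a triple bond joins C4 to C2; C4 bears a methyl group and C2 a bromine atom. The product `C[c:4]1[o:9][n:1][c:3](-c2cccc(C#N)c2)[c:2]1Br` holds the same five atoms in a five-membered ring, with the methyl group on C4, the bromine atom on C2 and the benzene ring on C3. Setting the two sides against each other, two bonds must form: C3-C2 joins the carbon with the benzene ring to the carbon with the bromine atom, and O9-C4 joins the oxygen to the carbon with the methyl group. N1 stays bonded to O9 and to C3, and C2 stays bonded to C4, each inside the new ring. C3-N1 and C2-C4 are drawn as triple bonds on the left and as ring bonds in the product.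

Here the level is B3LYP-D3(BJ)/def2-SVP in the gas phase, energies are told in electronic energy and a barrier is measured from the complex of the two partners, save where something else is named. In the same way, by bond order is meant the Wiberg bond order in the IAO basis.

Where on the path does the transition state lie? 23% of the stretch of the path in which the bonds change lies before the transition state. How far have the forming bonds come at the transition state? The two forming bonds have made 18% of their change in bond order at the transition state, on average: by that measure (under 40% early, over 60% late) it is early; where it lies on the way, in per cent of the stretch, is another measure. The atoms to look at are C3 and C2, and O9 and C4: 23% of the way along the stretch of the path in which the bonds change, the electronic energy at B3LYP-D3(BJ)/def2-SVP in the gas phase lies 19.0 kcal/mol above the complex of the two partners; C3-C2 measures 2.28 Å (bond order 0.24), O9-C4 measures 2.32 Å (0.19).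

How high is the barrier? The calculation gives a barrier that comes to 19.0 kcal/mol in electronic energy above the complex of the two partners at B3LYP-D3(BJ)/def2-SVP in the gas phase. Beside it stands a barrier that comes to 20.9 kcal/mol in electronic energy above the complex of the two partners at ωB97M-V/def2-TZVP//B3LYP-D3(BJ)/def2-SVP in the gas phase. The path runs in one stage.

Then C3-C2 and O9-C4 are again the bonds to look at: 75% of the way along the stretch of the path in which the bonds change, the electronic energy at B3LYP-D3(BJ)/def2-SVP in the gas phase lies 27.0 kcal/mol below the complex of the two partners; C3-C2 measures 1.63 Å (bond order 0.99), O9-C4 measures 1.80 Å (0.77). The path goes on beyond the point at 75% of that stretch: the energy there is still 49.7 kcal/mol above the minimum at the product end of the path. The step has a reaction energy that comes to -76.7 kcal/mol in electronic energy between the minima at the two ends of the path at B3LYP-D3(BJ)/def2-SVP in the gas phase.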